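Question: which bonds change in the step `C[C:4]1=[CH:6][C@@H:5](C2OCCO2)[O:2]1>>C[C:4](/[CH:6]=[CH:5]\C1OCCO1)=[O:2]`, how far have they come at the transition state, how high is the barrier and where does the step end?

The drawn reactant contains a four-membered ring of O2, C4, C6 and C5. C4 carries a methyl group and is double-bonded to C6, which carries one hydrogen. C5 is bonded to O2 and C6; it carries one hydrogen and the dioxolane ring, attached through the carbon between that ring's two oxygens. As drawn, from left to right, this step is a four-electron ring opening of a 2H-oxete. Reading across the arrow, O2-C5 breaks. O2-C4 rises to a double bond, C6-C5 rises to a double bond and C4-C6 drops to a single bond. The methyl group stays on C4 and the dioxolane ring stays on C5, so the drawn product is a ketone whose carbonyl carbon C4 is joined to the new double bond.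

Four bonds of the ring are involved, and three questions are open. Do the changes run in one stage or in several? How far has the breaking bond stretched at the saddle point, and where do the other three bonds stand there? Does charge collect on O2 or C5 as their bond parts?

Along the path the bonds change in one stage. By bond order is meant the Wiberg bond order in the IAO basis, by charge the IAO charge, at B3LYP-D3(BJ)/def2-SVP. The optimised structures place the breaking bond at an O2-C5 distance of 1.47 Å at the reactant end of the path and at an O2-C5 distance of 2.00 Å at the transition state. The saddle point has a bond order of 0.48 for O2-C5, and O2-C5 has covered 50% of the way to its product bond order. For the three bonds of changing order, the same structure has a bond order of 1.39 for O2-C4, a bond order of 1.31 for C6-C5 and a bond order of 1.42 for C4-C6. This is a central transition state.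

Now the two atoms of the breaking bond. O2 carries -0.38 e on O2 at the reactant end of the path and -0.43 e on O2 at the transition state. C5 carries 0.08 e on C5 at the reactant end of the path and 0.07 e on C5 at the transition state.

How high is the climb to this saddle point? The level is ωB97M-V/def2-TZVP//B3LYP-D3(BJ)/def2-SVP in the gas phase and the energies are given in free energy (low modes after Grimme, 1 atm), unless something else is named; a barrier is counted from the reactant at its lowest located minimum. The step has a barrier of 29.3 kcal/mol in free energy (low modes after Grimme, 1 atm) above the reactant at its lowest located minimum at ωB97M-V/def2-TZVP//B3LYP-D3(BJ)/def2-SVP in the gas phase. Does a surrounding medium alter that height? Going from the gas phase to a conductor-like polarizable continuum model of acetonitrile at B3LYP-D3(BJ)/def2-SVP, in electronic energy, lowers the barrier, counted from the reactant at its lowest located minimum, by 1.5 kcal/mol. For the other medium, going from the gas phase to a conductor-like polarizable continuum model of toluene at B3LYP-D3(BJ)/def2-SVP, in electronic energy, moves the barrier, counted from the reactant at its lowest located minimum, by 0.7 kcal/mol, which counts as about the same.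

Where does the step end? The calculation places the product at a -21.8 kcal/mol reaction energy in free energy (low modes after Grimme, 1 atm) between the separate, relaxed molecules of the two sides at ωB97M-V/def2-TZVP//B3LYP-D3(BJ)/def2-SVP in the gas phase.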